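Notes to self on the cycloaddition of the trifluoromethyl diene with the cyclopropyl imide.

Start with what sits on the reacting atoms. In the diene `FC(F)(F)/[CH:9]=[CH:8]/[CH:5]=[CH2:4]` the chain runs C4, C5, C8, C9: C4 is a bare methylene end, and C9 at the other end carries the trifluoromethyl group. In the other partner, `O=C1N(C2CC2)C(=O)[CH:2]=[CH:1]1`, C1 and C2 are the two alkene carbons of a five-membered imide ring. Each stands next to a carbonyl group, and the ring nitrogen between the two carbonyls bears the cyclopropyl group. Two bonds form: C4-C1 and C9-C2. C5-C8 rises to a double bond, while C4-C5, C8-C9 and C1-C2 each drop to a single bond. The product `O=C1[C@@H]2[C@@H](CC=C[C@@H]2C(F)(F)F)C(=O)N1C1CC1` has a new six-membered ring fused to the imide ring.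

At the saddle point the reacting atoms form a ring of six atoms, and the shape is endo. That saddle point and the minima on both sides were optimised at B3LYP-D3(BJ)/def2-SVP; every other level here is a single point on those geometries. Two questions are open. How high is the barrier, and how far does the number differ from level to level?

The level is B3LYP-D3(BJ)/def2-SVP in the gas phase and the energies are given in electronic energy, unless something else is named; a barrier is counted from the separated molecules. The calculation arrives at a barrier in electronic energy above the separated molecules at B3LYP-D3(BJ)/def2-SVP in the gas phase that comes to 5.5 kcal/mol. Now keep the geometries and go through the other levels. The same structures give a barrier in electronic energy above the separated molecules at B3LYP/def2-SVP//B3LYP-D3(BJ)/def2-SVP in the gas phase that comes to 18.8 kcal/mol. Next comes a barrier in electronic energy above the separated molecules at M06-2X/6-311+G(d,p)//B3LYP-D3(BJ)/def2-SVP in the gas phase that comes to 10.8 kcal/mol. Then there is a barrier in electronic energy above the separated molecules at ωB97M-V/def2-TZVP//B3LYP-D3(BJ)/def2-SVP in the gas phase that comes to 13.3 kcal/mol. The remaining two levels differ in basis set alone. One of them yields a barrier in electronic energy above the separated molecules at ωB97X-D/6-311+G(d,p)//B3LYP-D3(BJ)/def2-SVP in the gas phase that comes to 13.6 kcal/mol. The other yields a barrier in electronic energy above the separated molecules at ωB97X-D/def2-TZVP//B3LYP-D3(BJ)/def2-SVP in the gas phase that comes to 15.5 kcal/mol.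

What about the whole step, from the separated molecules to the product? In the same order, the list opens with a reaction energy of -48.5 kcal/mol in electronic energy between the separate, relaxed molecules of the two sides at B3LYP-D3(BJ)/def2-SVP in the gas phase. Beside it goes a reaction energy of -36.8 kcal/mol in electronic energy between the separate, relaxed molecules of the two sides at B3LYP/def2-SVP//B3LYP-D3(BJ)/def2-SVP in the gas phase. Then comes a reaction energy of -48.9 kcal/mol in electronic energy between the separate, relaxed molecules of the two sides at M06-2X/6-311+G(d,p)//B3LYP-D3(BJ)/def2-SVP in the gas phase. After that stands a reaction energy of -48.1 kcal/mol in electronic energy between the separate, relaxed molecules of the two sides at ωB97M-V/def2-TZVP//B3LYP-D3(BJ)/def2-SVP in the gas phase. The pair that differs in basis set has a reaction energy of -48.8 kcal/mol in electronic energy between the separate, relaxed molecules of the two sides at ωB97X-D/6-311+G(d,p)//B3LYP-D3(BJ)/def2-SVP in the gas phase and a reaction energy of -46.0 kcal/mol in electronic energy between the separate, relaxed molecules of the two sides at ωB97X-D/def2-TZVP//B3LYP-D3(BJ)/def2-SVP in the gas phase.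

Now the barrier differences, written out for later use, again in the same order. For the dispersion term alone, at B3LYP-D3(BJ)/def2-SVP, in electronic energy, the D3(BJ) dispersion term lowers the barrier, counted from the separated molecules, by 13.3 kcal/mol. Against the geometry's own level, going from B3LYP-D3(BJ)/def2-SVP to M06-2X/6-311+G(d,p)//B3LYP-D3(BJ)/def2-SVP, in electronic energy in the gas phase, raises the barrier, counted from the separated molecules, by 5.3 kcal/mol. Next, going from B3LYP-D3(BJ)/def2-SVP to ωB97M-V/def2-TZVP//B3LYP-D3(BJ)/def2-SVP, in electronic energy in the gas phase, raises the barrier, counted from the separated molecules, by 7.8 kcal/mol. For the pair, going from B3LYP-D3(BJ)/def2-SVP to ωB97X-D/6-311+G(d,p)//B3LYP-D3(BJ)/def2-SVP, in electronic energy in the gas phase, raises the barrier, counted from the separated molecules, by 8.1 kcal/mol. And finally, going from B3LYP-D3(BJ)/def2-SVP to ωB97X-D/def2-TZVP//B3LYP-D3(BJ)/def2-SVP, in electronic energy in the gas phase, raises the barrier, counted from the separated molecules, by 10.0 kcal/mol.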